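Which bonds change in `CN(C)C(=O)[C@@H:1]([CH3:9])[S@@:6](C)=[O:4]>>CN(C)C(=O)[CH:1]=[CH2:9].C[S:6][OH:4]`, how does the barrier of this step differ between two kinds of calculation on one set of geometries, where does the step stand among others of its class, and what is to be allowed for on a next step of that class? H9-O4 has to be made, and H9-C9 and C1-S6 have to be broken. The step drawn here, read from left to right, is a sulfoxide syn elimination. The reactant `[CH3:9][C@H:1](C(=O)N(C)C)[S@@:6](C)=[O:4]` is one molecule, and the step ends with two. C1 is a stereocentre as drawn and carries four different substituents: a hydrogen, the carbonyl carbon of the dimethylamide group, the methyl carbon C9 and the sulfur S6. C9 carries H9 and two further hydrogens, and it is bonded to C1 alone among the heavy atoms. S6 is also a stereocentre as drawn. It carries C1, a methyl group and O4, with a double bond drawn between sulfur and oxygen. O4 carries no hydrogen in the reactant and is bonded to S6 alone. C1 and C9 are neighbours, and S6 stands on C1, so the hydrogen that O4 takes comes from the carbon next to the one that parts from sulfur. The carbonyl group, the nitrogen and its two methyl groups carry no bond that changes. In the alkene `[CH2:9]=[CH:1]C(=O)N(C)C`, C9-C1 rises to a double bond; C1 carries one hydrogen and the dimethylamide group, and C9 is a methylene end. In `C[S:6][OH:4]`, methanesulfenic acid, the new bond is H9-O4, S6-O4 drops to a single bond, and S6 carries the methyl group and O4. On geometries from B3LYP-D3(BJ)/def2-SVP throughout: electronic energies in the gas phase, with barriers from the reactant at its lowest located minimum. 24.6 kcal/mol at B3LYP/def2-SVP, 25.4 kcal/mol at B3LYP-D3(BJ)/def2-SVP: this step's barrier moves by +0.8 kcal/mol between the two. Over 48 steps of the class, computed alike, that change has a median of +0.7 kcal/mol; its middle eight tenths run from -0.3 kcal/mol to +1.4 kcal/mol: this step lies inside that span. For a next step of this class computed alike: add the class's median to the barrier at B3LYP/def2-SVP and allow for 1.0 kcal/mol: in eight of ten or more of these steps the sum lay that near the barrier at B3LYP-D3(BJ)/def2-SVP. For this step too the sum came within the allowance: 25.3 kcal/mol, 0.1 kcal/mol from its barrier at B3LYP-D3(BJ)/def2-SVP; without the median added the miss is 0.8 kcal/mol; this step is itself among the 48 steps counted. On the same geometries the more reliable ωB97M-V/def2-TZVP gives this step a barrier of 37.3 kcal/mol.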